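What has to be made and broken in `[CH:2]#[N+:3][NH-:1].C=CC[CH:5]=[CH2:8]>>C=CC[C@@H:5]1[CH:2]=[N:3][NH:1][CH2:8]1`, and what barrier does this step have?

Two bonds have to be made, C2-C5 and N1-C8, and two multiple bonds have to be opened by one bond each: the triple bond C2-N3 becomes a double bond and the double bond C5-C8 becomes a single bond. As drawn, from left to right, this step is a 1,3-dipolar cycloaddition of a nitrile imine to an alkene.

Take the partners in turn. `[CH:2]#[N+:3][NH-:1]` is a chain of three heavy atoms: C2 carries one hydrogen and a triple bond to N3, N3 carries a formal positive charge and a single bond to N1, and N1 carries one hydrogen and a formal negative charge. The two charges cancel, and the molecule is neutral overall. `C=CC[CH:5]=[CH2:8]` is a chain of five carbons with a double bond at each end and a methylene group in the middle. The labelled double bond is C5-C8: C8 is a terminal methylene end, and C5 carries one hydrogen and the rest of the chain, a methylene group joined to a vinyl group.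

The labels pair the ends: the carbon end C2 meets C5, the inner alkene carbon, and the nitrogen end N1 meets the terminal carbon C8. N3 stays in the middle, bonded to C2 and N1.

In `C=CC[C@@H:5]1[CH:2]=[N:3][NH:1][CH2:8]1` a new five-membered ring stands, made of C2, N3, N1, C8 and C5. The formal charges are gone: C2 keeps its hydrogen and is doubly bonded to N3, N1 keeps its hydrogen, and C5, drawn with a defined configuration, bears its hydrogen and the side chain that ends in the untouched vinyl group.

Gas phase, electronic energies, barriers from the separated molecules; the geometries come from B3LYP-D3(BJ)/def2-SVP. 5.7 kcal/mol at B3LYP-D3(BJ)/def2-SVP, 9.0 kcal/mol at ωB97M-V/def2-TZVP: this step's barrier moves by +3.3 kcal/mol between the two. The class's own record, 173 steps computed alike: a median move of +3.7 kcal/mol, eight of ten from +3.0 kcal/mol to +5.3 kcal/mol: this step lies inside that span. In eight of ten or more of these steps the class's median, added to the barrier at B3LYP-D3(BJ)/def2-SVP, gave the barrier at ωB97M-V/def2-TZVP to within 1.6 kcal/mol: on a next step of the class computed alike allow for that much. For this step too the sum came within the allowance: 9.4 kcal/mol, 0.4 kcal/mol from its barrier at ωB97M-V/def2-TZVP.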